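`FC(F)(F)c1ccc([N:6]=[N+:1]=[N-:8])cc1.C/[CH:7]=[CH:5]/C`

Let me trace the ring. Five atoms carry the change: N6, N1, N8, C5, C7. Three of them come from the azide `FC(F)(F)c1ccc([N:6]=[N+:1]=[N-:8])cc1`, where N6 holds the aryl group with its trifluoromethyl substituent, N1 is the central nitrogen with the formal positive charge, and N8 is the terminal nitrogen with the formal negative charge. The other two come from the alkene `C/[CH:7]=[CH:5]/C`, where C7 and C5 are the two carbons of the double bond and each bears a methyl group. The methyl groups stand trans across that double bond.

Now the product, `C[C@H:7]1[N:6](c2ccc(C(F)(F)F)cc2)[N:1]=[N:8][C@@H:5]1C`. I read the bonds off one by one. N6-C7 forms. N8-C5 forms. C7-C5 drops to a single bond. N6-N1 drops to a single bond as well. The formal charges on the nitrogens are gone. The aryl group stays on N6. Each ring carbon keeps its methyl group and becomes a stereocentre.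

So two new bonds close a ring of five atoms. That leaves me with questions. Where on the path does the transition state lie? How high is it? How far have the two new bonds come at that point, in length and in bond order? And where do they stand near the product end?

I need conventions before any number. For the energies, barriers are counted from the complex of the two partners; unless something else is named they are given in electronic energy, in the gas phase, at B3LYP-D3(BJ)/def2-SVP. For the bonds, bond orders are Wiberg bond orders in the IAO basis and charges are IAO charges.

One more thing about the shape of the path: are there any stops between the two ends? In the calculation, the path has a single stage. Good, one saddle point to find.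

I walk from the reactant end. The thing to look at is the top of the energy profile, and the two gaps between nitrogen and carbon there. The computed path shows that at 42% of the stretch of the path in which the bonds change the electronic energy at B3LYP-D3(BJ)/def2-SVP in the gas phase is 19.6 kcal/mol above the complex of the two partners, with N6-C7 at 2.22 Å (bond order 0.28), N8-C5 at 2.11 Å (0.37). As for its position, judged by how far the bond changes have come, the transition state is early.

That gives me the height. The climb along this path comes out as a barrier of 19.6 kcal/mol in electronic energy above the complex of the two partners at B3LYP-D3(BJ)/def2-SVP in the gas phase. A single-point energy on the same geometries yields a barrier of 23.9 kcal/mol in electronic energy above the complex of the two partners at ωB97M-V/def2-TZVP//B3LYP-D3(BJ)/def2-SVP in the gas phase.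

Next I move on toward the product end. What I want there is the energy relative to my starting complex, and again the two nitrogen-carbon contacts. Close to the end of the stretch, at 96% of the stretch of the path in which the bonds change the electronic energy at B3LYP-D3(BJ)/def2-SVP in the gas phase is 9.7 kcal/mol below the complex of the two partners, with N6-C7 at 1.67 Å (bond order 0.84), N8-C5 at 1.53 Å (0.94).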